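`N#C[C:2]1=[CH:1][CH2:8][S:4](=O)(=O)[CH2:5][CH:10]=[CH:6]1>>N#C/[C:2]([CH:1]=[CH2:8])=[CH:6]/[CH:10]=[CH2:5].O=[S:4]=O`

`C[C:2]1=[CH:1][CH2:8][S:4](=O)(=O)[CH2:5][CH:10]=[CH:6]1>>C/[C:2]([CH:1]=[CH2:8])=[CH:6]/[CH:10]=[CH2:5].O=[S:4]=O`

The pair shown is made of two reactions of a single class: from left to right as drawn, a cheletropic loss of sulfur dioxide from a 2,7-dihydrothiepine 1,1-dioxide to a hexa-1,3,5-triene whose middle double bond is cis along the chain each time.

The cyano member has a cyano group on C2 where the methyl member has a methyl group, and that is the single change between the two drawings. The left-hand side of each reaction is one molecule: a seven-membered ring of six carbons and one sulfur, S4, which bears two oxygens. Going round the ring, the atoms run C2, C1, C8, S4, C5, C10, C6 and back to C2. The right-hand side is two molecules: sulfur dioxide and an open chain of six carbons, running C8, C1, C2, C6, C10, C5. In both members, the bonds C8-S4 and C5-S4 are gone. C1-C2 drops to a single bond, and so does C6-C10. C8-C1, C2-C6 and C10-C5 each rise to a double bond. The changed group stands on C2 on both sides, and C2 is itself an atom whose bonds to the ring change. C1 stands between C2 and C8, while C6 and C10 stand between C2 and C5. On the right-hand side the group is on an inner carbon of the chain, and sulfur dioxide carries none of it.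

Right-hand side less left-hand side, taken between the separate, relaxed molecules of the two sides: that is either member's reaction energy; only the level changes; the reaction energies stay electronic and in the gas phase; the same structures, those optimised at B3LYP-D3(BJ)/def2-SVP, are used at both levels; which member has the lower, that is the more negative, reaction energy is said only for differences above 1.0 kcal/mol.

The reaction energies at B3LYP/def2-SVP are -0.1 kcal/mol (the cyano member) and 3.2 kcal/mol (the methyl member): the cyano member is lower in reaction energy by 3.3 kcal/mol.

At B3LYP-D3(BJ)/def2-SVP, 8.8 kcal/mol is computed as the reaction energy of the cyano member, 12.1 kcal/mol as that of the methyl member; the cyano member's reaction energy is the lower of the two, by 3.3 kcal/mol.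

Subtracting the cyano member's reaction energy from the methyl member's gives the energy of a formal exchange: the methyl member's reaction forwards, the cyano member's backwards.

The cyano member's reaction energy shifts by +8.9 kcal/mol between B3LYP/def2-SVP and B3LYP-D3(BJ)/def2-SVP; the methyl member's shifts by +8.9 kcal/mol; the difference is +3.3 kcal/mol both times: unchanged to the tenth.

The count for this class covers 128 pairs built from 92 reactions: 0.2 kcal/mol is the median size of a difference's change, 8.8 kcal/mol that of a reaction energy's shift; in eight pairs out of ten the change is 0.6 kcal/mol or less; a lower member is named at B3LYP/def2-SVP in 82 pairs; at B3LYP-D3(BJ)/def2-SVP that member stays lower in 75, gives way in none, and the call is too close in 7; this pair was itself counted.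

Given a further pair from this class, take the difference at B3LYP-D3(BJ)/def2-SVP to be its value at B3LYP/def2-SVP: within 0.6 kcal/mol of that value eight times out of ten; the lower member stays the lower in 75 of 82 pairs that can be ranked; the 0.2 kcal/mol of a difference compares with 8.8 kcal/mol for a reaction energy on its own: at least double; the counts compare one setting with the other and give no verdict on either level.

In this pair the difference is the same to the tenth at both settings, within the rule's 0.6 kcal/mol; the ranking is the same both times: the cyano member lies lower at B3LYP/def2-SVP and at B3LYP-D3(BJ)/def2-SVP.

How often such an estimate holds was counted on some computed cases of the class; for further cases it may hold less often.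

The reaction energies are better taken from ωB97M-V/def2-TZVP, which on the same geometries gives +17.0 kcal/mol for the cyano member and +20.7 kcal/mol for the methyl member.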